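`Cc1cn(C)[n:2][cH:6]1`

With N2-H6 to be made and C6-H6 to be broken, what does the step `Cc1cn(C)[n:2][cH:6]1>>Cc1[cH+]n(C)[nH:2][c-:6]1` do at its named atoms, and what margin goes with its barrier? The steps of one class all share one pattern of changing bonds between the same elements; in this step a hydrogen-nitrogen bond forms and a carbon-hydrogen bond breaks; the members are steps that start from one molecule, taken from two public data sets and computed anew. For the class it counts which bonds change and which of them share an atom, nothing else in the molecule; no member has more than 9 non-hydrogen atoms. The reactant is a neutral five-membered ring of three carbon atoms and two neighbouring nitrogen atoms, and it carries two methyl groups. One methyl group stands on a ring nitrogen, the other on a ring carbon. N2 is the ring nitrogen that has no methyl group: it is bonded to the methylated nitrogen and to C6, and it bears no hydrogen in the reactant. C6 lies between N2 and the methylated ring carbon and bears H6. The atom that gives up H6 and the atom that takes it are directly bonded to each other. C6-H6 breaks and N2-H6 forms in the same step. In the product N2 bears the former H6, and C6 bears a formal negative charge and no hydrogen. A formal positive charge is new on the ring carbon that stands between the methylated carbon and the methylated nitrogen. Measured from the minimum at the reactant end of the path, the two barriers share one level, B3LYP-D3(BJ)/def2-SVP in the gas phase, which also gave geometries and harmonic frequencies; in this class one molecule passes through the saddle point. To the electronic barrier is added the change in zero-point energy, the energy that a molecule's vibrations keep even at absolute zero. In electronic energy the barrier is 82.2 kcal/mol, with zero-point energy 78.2 kcal/mol: this step's correction comes to -4.0 kcal/mol. -3.7 kcal/mol is the median correction over 197 of the class's steps, and -4.3 kcal/mol to -3.2 kcal/mol holds four in five of them; the step told here lies inside that range. With 3.7 kcal/mol taken off, the electronic barrier met the barrier with zero-point energy within 0.6 kcal/mol in at least four of five counted steps; the same serves for a further step of the class. 82.2 kcal/mol less 3.7 kcal/mol leaves 78.5 kcal/mol; computed: 78.2 kcal/mol; the gap, 0.3 kcal/mol, lies inside the margin.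

How often such an estimate holds was counted on some computed cases of the class; for further cases it may hold less often.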